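Where on its path does the saddle point lie when this tetrazole gives off dinitrogen, and does the step go with the others of its class?

In `CC(=O)N(C)c1cccc(-[n:4]2[n:8][n:6][c:7](C)[n:2]2)c1>>CC(=O)N(C)c1cccc([N-:4][N+:2]#[C:7]C)c1.[N:8]#[N:6]`, two bonds break, C7-N6 and N4-N8, and none forms. As drawn, from left to right, this step is a loss of dinitrogen from a 2,5-disubstituted tetrazole to a nitrile imine.

Let us read the structures slowly, one at a time. The reactant is `CC(=O)N(C)c1cccc(-[n:4]2[n:8][n:6][c:7](C)[n:2]2)c1`. Its tetrazole ring has five atoms, four nitrogens and one carbon. Going round that ring from the substituted nitrogen, you meet N4, N8, N6, C7 and N2, and N2 closes back onto N4. N4 is the ring nitrogen that carries the benzene ring, and C7 is the ring carbon that carries the methyl group. N8, N6 and N2 carry no substituent. Elsewhere on the benzene ring stands one other substituent, meta to the bond to N4: an amide nitrogen bearing a methyl group and an acetyl group. That amide group appears unchanged on the product side.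

Now the two cuts. C7-N6 joins the ring carbon to a ring nitrogen, and N4-N8 joins the aryl-bearing nitrogen to another ring nitrogen. Between these two bonds lie N8 and N6, neighbours in the ring. With both bonds gone, those two atoms leave as a separate molecule, `N#N`, where they are drawn with a triple bond. The other fragment holds the remaining ring atoms as an open chain, N4, N2 and C7, with the benzene ring still on N4 and the methyl group still on C7: this is `C[C:7]#[N+:2][N-:4]c1cccc(N(C)C(C)=O)c1`. As drawn, C7 and N2 share a triple bond there, N2 bears a formal positive charge and N4 a formal negative charge.

The path runs from the saddle point to both ends, to the tetrazole on one side and to the two products on the other. What remains is the position of the saddle point on that path.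

A bond's progress is the share made of its change in Wiberg bond order from end to end of the path; the energies, electronic, in the gas phase, at B3LYP-D3(BJ)/def2-SVP, count from the minimum at the reactant end of the path. The step has a barrier of 38.3 kcal/mol and a reaction energy of +17.4 kcal/mol. At the saddle point C7-N6 measures 1.78 Å (bond order 0.54) and N4-N8 measures 2.19 Å (bond order 0.31). On the mean the two breaking bonds have come 68% of their way at the saddle point; the 74 steps of its class computed alike show a median of 68%, eight of ten between 67% and 71%: this step lies at that median. Cut in two at their median reaction energy, +20.4 kcal/mol, these steps stand so: the less uphill half has its saddle points at a median of 68%, the other half at 69%: within a point of each other: in this class the two halves do not part; this step is of the less uphill half. Beside two other classes computed alike, from the most downhill on, each with its median reaction energy and the median of how far the bonds have come at its saddle points: 145 steps of the kind a 1,3-dipolar cycloaddition of an azide to an alkyne: -66.6 kcal/mol, 22%; 209 steps of the kind a four-electron ring opening of a 2H-oxete: -27.6 kcal/mol, 48%; this step's own class, 74 steps: +20.4 kcal/mol, 68%. Eight of ten or more of the steps of this step's class keep within 3 points of its median; allow for as much on a next step of the class.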